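`CC1(C)C[C@H:7]2[C:5](=O)[O:8][C@@H:4]1[CH:9]=[CH:6]2>>O=[C:5]=[O:8].CC1(C)C[CH:7]=[CH:6][CH:9]=[CH:4]1`

`CS[C@]1(C)C[C@H:7]2[C:5](=O)[O:8][C@@H:4]1[CH:9]=[CH:6]2>>O=[C:5]=[O:8].CS[C@]1(C)C[CH:7]=[CH:6][CH:9]=[CH:4]1`

The two reactions drawn here belong to one class: read from left to right, each is a retro-Diels-Alder loss of carbon dioxide from the bicyclic adduct of a 2-pyrone and an alkene.

The single change between the two structures lies on the ring carbon bonded to C4: in the methyl member this carbon bears two methyl groups, and in the methylthio member it bears one methyl group and one methylthio group. The changed group therefore sits next to C4, an atom that loses a bond, and a methylene separates its carbon from C7. The substituted carbon itself keeps all its bonds in both reactions. Each reactant is a bicyclic lactone with bridgeheads C4 and C7, joined by three two-atom bridges: the ester unit of ring oxygen O8 and carbonyl carbon C5, the alkene unit of C6 and C9, and the substituted carbon with its methylene. In both reactions, C7-C5 breaks and C4-O8 breaks, and no bond forms between atoms that were apart. C6-C9 drops to a single bond, while C7-C6 and C9-C4 each rise to a double bond. O8-C5 also rises to a double bond. The products are carbon dioxide, built from C5, O8 and the carbonyl oxygen, and a six-membered ring diene that retains the substituted carbon and the methylene.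

Every barrier below is computed at B3LYP-D3(BJ)/def2-SVP in the gas phase; no structure is optimised anew for the other kind of energy: geometries and harmonic frequencies are those of B3LYP-D3(BJ)/def2-SVP; the zero of both barriers is the reactant at its lowest located minimum; gaps of 1.0 kcal/mol or less are left uncalled; a free energy here means 298.15 K and an ideal gas at 1 atm for every molecule.

The barriers in electronic energy are 32.1 kcal/mol for the methyl member and 28.4 kcal/mol for the methylthio member, a gap of 3.7 kcal/mol with the methylthio member as the lower.

The methyl member's barrier stands at 29.1 kcal/mol and the methylthio member's at 25.9 kcal/mol in free energy; the gap is 3.2 kcal/mol, and the lower barrier is the methylthio member's.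

The barriers move by -3.0 kcal/mol for the methyl member and by -2.5 kcal/mol for the methylthio member between electronic energy and free energy: the gap (the methylthio member's barrier less the methyl member's) goes from -3.7 kcal/mol to -3.2 kcal/mol and so moves by 0.5 kcal/mol.

Across 115 counted pairs of 117 reactions in this class, the sizes of the moves have these medians: 3.1 kcal/mol for a barrier, 0.2 kcal/mol for a gap; for eight of ten gaps the move is 0.3 kcal/mol or less; of the 26 pairs with a called gap in electronic energy the order is the same in free energy for 21, the other way round for none and too close to call for 5; this pair is among those counted.

As for a further pair of this class, the gap in electronic energy carries over to free energy as it is, within 0.3 kcal/mol in eight cases of ten; a single barrier is another matter: its median move, 3.1 kcal/mol, is at least twice the gap's, 0.2 kcal/mol; these numbers are on the change of the kind of energy alone, not on how true the harmonic treatment is.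

This pair's own move of the gap, 0.5 kcal/mol, lies beyond the 0.3 kcal/mol that covers eight cases of ten; the order of the two holds, with the methylthio member the lower in electronic energy as in free energy.

How often such an estimate holds was counted on some computed cases of the class; for further cases it may hold less often.

Outside that comparison, on the same geometries, the more reliable ωB97M-V/def2-TZVP gives electronic barriers of 39.1 kcal/mol for the methyl member and 36.2 kcal/mol for the methylthio member.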